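`C[C:6](Cl)=[C:2]=O.CC[C:8](C)=[C:7]=O`

A methyl group and a chlorine atom sit on C6 of the chlorinated ketene, and a methyl group and an ethyl group sit on C8 of its partner; next to these carbons stand the central ketene carbons, C2 and C7 respectively, in the reaction `C[C:6](Cl)=[C:2]=O.CC[C:8](C)=[C:7]=O>>CC[C@:8]1(C)[C:2](=O)[C@@:6](C)(Cl)[C:7]1=O`. The step drawn here, read from left to right, is a [2+2] cycloaddition of two ketenes to a cyclobutane-1,3-dione.

The chlorinated ketene, `C[C:6](Cl)=[C:2]=O`, is a cumulated chain: C6 is doubly bonded to C2, and C2 is doubly bonded to an oxygen atom. Its partner, `CC[C:8](C)=[C:7]=O`, has the same chain, built from C8, C7 and a second oxygen atom. The methyl group is common to C6 and C8, and the chlorine atom on C6 stands in the place of the ethyl group on C8. Neither C6 nor C8 bears a hydrogen atom.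

Each ketene brings two carbon atoms to the bond changes. The bond C6-C7 forms between the substituted carbon of the chlorinated ketene and the central carbon of its partner. The bond C2-C8 forms between the central carbon of the chlorinated ketene and the substituted carbon of its partner. C6-C2 drops to a single bond, and C8-C7 drops to a single bond. The new ring in `CC[C@:8]1(C)[C:2](=O)[C@@:6](C)(Cl)[C:7]1=O` has four carbon atoms, with the carbonyl carbons C2 and C7 opposite each other. C6 now bears its methyl group and chlorine atom as a ring carbon, C8 its methyl and ethyl groups, and the product is drawn with a defined configuration at both.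

Electronic energies in the gas phase, barriers from the separated molecules; both levels on geometries from B3LYP-D3(BJ)/def2-SVP. This step's barrier reads 23.6 kcal/mol at B3LYP/def2-SVP and 15.5 kcal/mol at B3LYP-D3(BJ)/def2-SVP, a move by -8.1 kcal/mol. Its class, 99 steps computed alike, has a median of -6.1 kcal/mol for that change, with eight of ten from -8.0 kcal/mol to -4.8 kcal/mol: this step lies under the lower end of that span. In eight of ten or more of these steps the class's median, added to the barrier at B3LYP/def2-SVP, gave the barrier at B3LYP-D3(BJ)/def2-SVP to within 1.9 kcal/mol: on a next step of the class computed alike allow for that much. This step's own sum, 17.5 kcal/mol, misses its barrier at B3LYP-D3(BJ)/def2-SVP by 2.0 kcal/mol: more than the allowance.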